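In `COC(=O)[N-:3][N+:4](C)=[CH2:9].CC(=O)N[CH:2]=[CH2:5]>>COC(=O)[N:3]1[N:4](C)[CH2:9][C@@H:2](NC(C)=O)[CH2:5]1`, the ester group sits on N3, which carries the formal negative charge, and its neighbour N4 carries the methyl group and the formal positive charge. N4 is double-bonded to the methylene end C9. On the other partner the acetamido group sits on C2, and C5 is the methylene end of the double bond. Two bonds form, C9-C2 and N3-C5, and C9-N4 and C2-C5 each drop to a single bond. The product holds a five-membered ring.

As drawn, from left to right, this step is a 1,3-dipolar cycloaddition of an azomethine imine to an alkene.

How high should the barrier be, and how far down should the step run? The forecaster reasoned that the ester group would spread the negative charge of N3 and that this would raise the barrier somewhat. It thought the two partners were imperfectly paired, and it expected a slightly taller barrier from that. The same ester group was thought to weaken the thermodynamic drive. The forecaster expected the change of the pi systems into two new single bonds to be strongly exothermic. It expected the lost conjugation at the acetamido group to cost a little. From all this it guessed one figure for the barrier and one for the reaction energy.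

How high is the saddle point? What follows is electronic energy at ωB97M-V/def2-TZVP on geometries from B3LYP-D3(BJ)/def2-SVP in the gas phase, with each barrier counted from the separated molecules, wherever nothing else is named. This step's numbers are for its exo transition state. The calculation finds a 10.6 kcal/mol barrier at ωB97M-V/def2-TZVP//B3LYP-D3(BJ)/def2-SVP in the gas phase, in electronic energy, above the separated molecules. The blind forecast of 14.0 kcal/mol for the barrier in electronic energy above the separated molecules at ωB97M-V/def2-TZVP//B3LYP-D3(BJ)/def2-SVP in the gas phase came out 3.4 kcal/mol too high.

What becomes of that height as the bare electronic energy gives way to other kinds of energy? With zero-point energy comes an 11.9 kcal/mol barrier at ωB97M-V/def2-TZVP//B3LYP-D3(BJ)/def2-SVP in the gas phase, in electronic energy with zero-point energy, above the separated molecules. The enthalpy of activation is the heat content of the saddle point minus that of the separated molecules, with vibrational and thermal terms included. For this step the enthalpy entry is an 11.3 kcal/mol barrier at ωB97M-V/def2-TZVP//B3LYP-D3(BJ)/def2-SVP in the gas phase, in enthalpy, above the separated molecules. Free energy brings a 25.0 kcal/mol barrier at ωB97M-V/def2-TZVP//B3LYP-D3(BJ)/def2-SVP in the gas phase, in free energy (harmonic, 1 atm), above the separated molecules. A change in the treatment of the low modes yields a 25.9 kcal/mol barrier at ωB97M-V/def2-TZVP//B3LYP-D3(BJ)/def2-SVP in the gas phase, in free energy (low modes after Grimme, 1 atm), above the separated molecules. A change of standard state yields a 23.1 kcal/mol barrier at ωB97M-V/def2-TZVP//B3LYP-D3(BJ)/def2-SVP in the gas phase, in free energy (harmonic, 1 M), above the separated molecules. Both changes at once yield a 24.0 kcal/mol barrier at ωB97M-V/def2-TZVP//B3LYP-D3(BJ)/def2-SVP in the gas phase, in free energy (low modes after Grimme, 1 M), above the separated molecules.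

What do other levels say on the same geometries? One set of structures, the saddle point and the minima on both sides as optimised at B3LYP-D3(BJ)/def2-SVP, gives a barrier in electronic energy above the separated molecules in the gas phase of 6.6 kcal/mol at B3LYP-D3(BJ)/def2-SVP, 7.7 kcal/mol at M06-2X/6-31G(d), 11.6 kcal/mol at M06-2X/def2-TZVP, 10.7 kcal/mol at ωB97X-D/6-311+G(d,p) and 10.6 kcal/mol at ωB97M-V/def2-TZVP. Set against the geometry's own level, going from B3LYP-D3(BJ)/def2-SVP to M06-2X/6-31G(d)//B3LYP-D3(BJ)/def2-SVP, in electronic energy in the gas phase, raises the barrier, counted from the separated molecules, by 1.1 kcal/mol. In the same comparison, going from B3LYP-D3(BJ)/def2-SVP to M06-2X/def2-TZVP//B3LYP-D3(BJ)/def2-SVP, in electronic energy in the gas phase, raises the barrier, counted from the separated molecules, by 5.0 kcal/mol. Likewise, going from B3LYP-D3(BJ)/def2-SVP to ωB97X-D/6-311+G(d,p)//B3LYP-D3(BJ)/def2-SVP, in electronic energy in the gas phase, raises the barrier, counted from the separated molecules, by 4.1 kcal/mol.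

Where does the step lead? The path ends with a -35.3 kcal/mol reaction energy at ωB97M-V/def2-TZVP//B3LYP-D3(BJ)/def2-SVP in the gas phase, in electronic energy, between the minima at the two ends of the path. The geometry's own level returns a -28.9 kcal/mol reaction energy at B3LYP-D3(BJ)/def2-SVP in the gas phase, in electronic energy, between the minima at the two ends of the path. The separated molecules show a -46.2 kcal/mol reaction energy at ωB97M-V/def2-TZVP//B3LYP-D3(BJ)/def2-SVP in the gas phase, in electronic energy, between the separate, relaxed molecules of the two sides. The blind forecast of -36.0 kcal/mol for the reaction energy in electronic energy between the separate, relaxed molecules of the two sides at ωB97M-V/def2-TZVP//B3LYP-D3(BJ)/def2-SVP in the gas phase came out 10.2 kcal/mol too high.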